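`C[S:5][O:8][CH2:6][C:1]#[C:2]c1c(F)c(F)c(F)c(F)c1F`

In the reactant, sulfur S5 carries a methyl group and oxygen O8, and the alkyne carbon C2 carries a pentafluorophenyl ring. Drawn with its labels, the step is `C[S:5][O:8][CH2:6][C:1]#[C:2]c1c(F)c(F)c(F)c(F)c1F>>C[S@@:5](=[O:8])[C:2](c1c(F)c(F)c(F)c(F)c1F)=[C:1]=[CH2:6]`. As drawn, from left to right, this step is a [2,3]-sigmatropic rearrangement of a propargylic sulfenate to an allenyl sulfoxide. The reactant is an open chain. O8 links S5 to the methylene carbon C6, and C6 is bonded to the alkyne carbon C1. C1 and C2 share the triple bond. C1 carries no group of its own: its only neighbours are C6 and C2. C2 has the aryl ring as its one substituent. Each of the five ring carbons away from the point of attachment bears a fluorine atom, including both carbons next to it. C6 bears two hydrogens, and neither alkyne carbon bears any.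

Setting the two structures side by side gives five bond changes among S5, O8, C6, C1 and C2. The new C2-S5 bond forms, and C6-O8 breaks. The other three are changes of order: C1-C6 rises to a double bond, O8-S5 rises to a double bond, and C2-C1 drops from a triple to a double bond. O8 stays on S5 and leaves the carbon chain, while S5 becomes attached at the opposite end of the three-carbon unit. At the saddle point, these five reacting atoms form a ring of five atoms. The methyl group and the aryl ring keep their bonds throughout. New in the product is an allene running through C6, C1 and C2, with a terminal methylene at C6 and both the aryl ring and sulfur on C2. S5 now bears a doubly bonded O8 and is drawn with a defined configuration.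

Counted from the reactant at its lowest located minimum; in this class one molecule passes through the saddle point; all at B3LYP-D3(BJ)/def2-SVP in the gas phase, the geometries and harmonic frequencies too. Added here is the change in zero-point energy, the energy that a molecule's vibrations keep even at absolute zero. The barrier goes from 22.6 kcal/mol in electronic energy to 21.0 kcal/mol with zero-point energy: by -1.6 kcal/mol. Four in five of 66 counted reactions of the class show a correction from -1.8 kcal/mol to -1.3 kcal/mol, median -1.5 kcal/mol. For a further reaction of the class: its electronic barrier less 1.5 kcal/mol, margin 0.3 kcal/mol: enough in at least four of five counted reactions. Here: 22.6 kcal/mol less 1.5 kcal/mol leaves 21.1 kcal/mol, against 21.0 kcal/mol computed: 0.1 kcal/mol apart, inside the margin.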